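`c1ccc([C:1]#[N+:8][S-:6])cc1.C1CC1[C:7]#[CH:4]`

A phenyl group stands on C1, the carbon at the end of the C1-N8 triple bond as drawn, and N8, with its formal positive charge, carries S6, with its formal negative charge. In the other partner a cyclopropyl group stands on C7, while C4 is the terminal carbon and bears a hydrogen. The reaction as drawn is `c1ccc([C:1]#[N+:8][S-:6])cc1.C1CC1[C:7]#[CH:4]>>c1ccc(-[c:1]2[n:8][s:6][c:7](C3CC3)[cH:4]2)cc1`. As drawn, from left to right, this step is a 1,3-dipolar cycloaddition of a nitrile sulfide to an alkyne. Two bonds form, C1-C4 and S6-C7, and they close a five-membered ring of C1, N8, S6, C7 and C4, with the phenyl group on C1 and the cyclopropyl group on C7, next to S6.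

The saddle point and the minima on both sides were optimised at B3LYP-D3(BJ)/def2-SVP, and each other level named below is a single point on those structures. How high does the saddle point stand above the separated molecules, and how far does that number differ from one level to the next? How far does the reaction energy differ across the same levels? What follows is electronic energy at B3LYP-D3(BJ)/def2-SVP in the gas phase, with each barrier counted from the separated molecules, wherever nothing else is named.

The first shift concerns the dispersion term. At B3LYP-D3(BJ)/def2-SVP, in electronic energy, the D3(BJ) dispersion term lowers the barrier, counted from the separated molecules, by 7.3 kcal/mol. The next level in view is PBE0-D3(BJ)/def2-SVP, with another functional on the same basis set. Going from B3LYP-D3(BJ)/def2-SVP to PBE0-D3(BJ)/def2-SVP//B3LYP-D3(BJ)/def2-SVP, in electronic energy in the gas phase, moves the barrier, counted from the separated molecules, by 0.4 kcal/mol: the two values count as about the same. Then comes the change of basis set, to PBE0-D3(BJ)/def2-TZVP, which keeps that functional. Going from B3LYP-D3(BJ)/def2-SVP to PBE0-D3(BJ)/def2-TZVP//B3LYP-D3(BJ)/def2-SVP, in electronic energy in the gas phase, raises the barrier, counted from the separated molecules, by 1.5 kcal/mol.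

How high, then, is the saddle point itself? Keeping the structures of the saddle point and of the minima on both sides as B3LYP-D3(BJ)/def2-SVP gave them, the barrier in electronic energy above the separated molecules in the gas phase is 7.4 kcal/mol at B3LYP-D3(BJ)/def2-SVP, 14.7 kcal/mol at B3LYP/def2-SVP, 7.0 kcal/mol at PBE0-D3(BJ)/def2-SVP and 8.9 kcal/mol at PBE0-D3(BJ)/def2-TZVP.

Now the reaction energies, level by level in the same order, starting from the level of the geometry. The drawn change from the two partners to the ring product comes out with a reaction energy that comes to -79.8 kcal/mol between the separate, relaxed molecules of the two sides, in electronic energy at B3LYP-D3(BJ)/def2-SVP in the gas phase. Next stands a reaction energy that comes to -71.7 kcal/mol between the separate, relaxed molecules of the two sides, in electronic energy at B3LYP/def2-SVP//B3LYP-D3(BJ)/def2-SVP in the gas phase. The third level gives a reaction energy that comes to -90.4 kcal/mol between the separate, relaxed molecules of the two sides, in electronic energy at PBE0-D3(BJ)/def2-SVP//B3LYP-D3(BJ)/def2-SVP in the gas phase. Last in the order stands a reaction energy that comes to -89.2 kcal/mol between the separate, relaxed molecules of the two sides, in electronic energy at PBE0-D3(BJ)/def2-TZVP//B3LYP-D3(BJ)/def2-SVP in the gas phase.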